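`CO[C:8]([O:4][C@@H:5](C(C)C)[CH:7]=[CH2:2])=[CH2:6]>>CO[C:8](=[O:4])[CH2:6][CH2:2]/[CH:7]=[CH:5]\C(C)C`

`CO[C:8]([O:4][C@H:5](Cl)[CH:7]=[CH2:2])=[CH2:6]>>CO[C:8](=[O:4])[CH2:6][CH2:2]/[CH:7]=[CH:5]\Cl`

The pair shown is made of two reactions of a single class: each time, from left to right as drawn, a Claisen-type [3,3]-sigmatropic rearrangement of an allyl vinyl or allyl aryl ether, sulfide or amine.

One change between the two structures: the group on C5, an isopropyl group in the isopropyl member, a chloro group in the chloro member. Left-hand side, both members: one open-chain molecule in which O4 links C5 to C8. C8 also carries a methoxy group and a double bond to the methylene end C6; C5 also carries C7, and C7 has a double bond to the methylene end C2. Right-hand side, both members: again one open chain, a methyl ester with C8 as its carbonyl carbon and O4 as its carbonyl oxygen, then the chain C6, C2, C7, C5. New on the right-hand side: C6-C2 forms. Gone from it: O4-C5 breaks. C8-O4 rises to a double bond, C5-C7 rises to a double bond, C6-C8 drops to a single bond, C7-C2 drops to a single bond. Where the changed group sits: directly on C5, an atom whose bonds change, on both sides. On the left-hand side C5 is the ether carbon bonded to O4; on the right-hand side it is an alkene carbon.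

The four numbers rest on the structures optimised at B3LYP-D3(BJ)/def2-SVP, on which the harmonic frequencies are computed at the same level; for both members the reaction energy is taken between the reactant and the product, each at its lowest located minimum, right-hand side less left-hand side; lower means more negative or less positive, and a lower member is named only where the two differ by more than 1.0 kcal/mol; neither the level nor the medium changes: each number is a reaction energy at B3LYP-D3(BJ)/def2-SVP in the gas phase; in the zero-point-corrected energy each molecule's electronic energy is raised by the zero-point energy of its harmonic vibrations. In electronic energy the isopropyl member shows a reaction energy of -34.7 kcal/mol, the chloro member one of -35.2 kcal/mol; the two differ by 0.5 kcal/mol: too close to call. The isopropyl member has a reaction energy of -33.3 kcal/mol in the zero-point-corrected energy, the chloro member one of -34.4 kcal/mol; the two differ by 1.1 kcal/mol, with the chloro member the lower. The difference, the chloro member's reaction energy less the isopropyl member's, is what a formal exchange would cost or give: the chloro member's reaction forwards together with the isopropyl member's backwards. On going from electronic energy to the zero-point-corrected energy the reaction energy of the isopropyl member shifts by +1.4 kcal/mol, the one of the chloro member by +0.8 kcal/mol: the difference goes from -0.5 kcal/mol to -1.1 kcal/mol, a change of 0.6 kcal/mol. For 1,477 counted pairs from 1,515 reactions of the class, a reaction energy shifts by 0.4 kcal/mol in the median, a difference by 0.2 kcal/mol (sizes only); eight in ten differences change by 0.4 kcal/mol at most; for the 1,083 pairs that can be ranked in electronic energy, the ranking in the zero-point-corrected energy is the same in 1,047, reversed in none and too close to call in 36; this pair is one of the pairs counted for the class. In the case of one more pair from this class, estimate the difference in the zero-point-corrected energy by the one in electronic energy; eight times out of ten the two lie within 0.4 kcal/mol; of the 1,083 ranked pairs the ranking survives in 1,047; one reaction energy alone shifts by 0.4 kcal/mol in the median, at least double the 0.2 kcal/mol of a difference; the counts compare one setting with the other and give no verdict on the harmonic treatment. This pair: a change of 0.6 kcal/mol in the difference, outside the 0.4 kcal/mol that covers eight pairs in ten; the call is too close in electronic energy; in the zero-point-corrected energy the lower reaction energy belongs to the chloro member.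

How often such an estimate holds was counted on some computed cases of the class; for further cases it may hold less often.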